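`N[c:6]1[n:7][nH:9][n:2][cH:5]1`

What has to change in this step? C6-H5 forms, C5-H5 breaks and N9-N2 breaks. That is read straight from the labelled reaction, `N[c:6]1[n:7][nH:9][n:2][cH:5]1>>[H]/[N:9]=[N:7]/[C@@H:6](N)[C:5]#[N:2]`.

The reactant `N[c:6]1[cH:5][n:2][nH:9][n:7]1` is a ring of five atoms that carries an amino group on C6 and the hydrogen H5 on the neighbouring carbon C5. N2 is bonded to C5 on one side and to N9 on the other. Once N9-N2 breaks the ring is open, and N2 stays attached to C5 alone. H5 moves from C5 to C6. In the product `[H]/[N:9]=[N:7]/[C@@H:6](N)[C:5]#[N:2]` N2-C5 rises to a triple bond, the cyano group. C6-N7 drops to a single bond, and N7-N9 rises to a double bond. C6 now holds four partners: the amino group, the former H5, N7 and C5. At the saddle point the reacting atoms form a ring of six atoms.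

A sceptic stops here and asks what the drawing leaves open. How high is the barrier for moving a hydrogen between two ring carbons while the ring opens in the same step? And how firmly does the answer depend on the level at which the energy is evaluated? Before any energy can be quoted its terms have to be fixed: the level is B3LYP-D3(BJ)/def2-SVP in the gas phase and the energies are given in electronic energy, unless something else is named; a barrier is counted from the minimum at the reactant end of the path. The saddle point and the minima on both sides were optimised at that level, and every other level is a single point on those same structures.

What do the three levels give for the climb? According to the calculation, on the geometries optimised at B3LYP-D3(BJ)/def2-SVP, the saddle point's and those of the minima on both sides, the barrier in electronic energy above the minimum at the reactant end of the path in the gas phase comes to 95.7 kcal/mol at B3LYP-D3(BJ)/def2-SVP, 96.0 kcal/mol at B3LYP/def2-SVP and 91.3 kcal/mol at ωB97M-V/def2-TZVP.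

What does the ring opening cost between the two minima? At the level of the geometries the calculation finds a reaction energy in electronic energy between the minima at the two ends of the path at B3LYP-D3(BJ)/def2-SVP in the gas phase that comes to 36.6 kcal/mol. The next level yields a reaction energy in electronic energy between the minima at the two ends of the path at B3LYP/def2-SVP//B3LYP-D3(BJ)/def2-SVP in the gas phase that comes to 36.6 kcal/mol. The remaining level returns a reaction energy in electronic energy between the minima at the two ends of the path at ωB97M-V/def2-TZVP//B3LYP-D3(BJ)/def2-SVP in the gas phase that comes to 29.9 kcal/mol.

How far does each single point stand from the barrier of the geometry's own level? For the one, set against B3LYP-D3(BJ)/def2-SVP, B3LYP/def2-SVP//B3LYP-D3(BJ)/def2-SVP moves the barrier, counted from the minimum at the reactant end of the path, by 0.2 kcal/mol, which counts as about the same, both in electronic energy in the gas phase. For the other, set against B3LYP-D3(BJ)/def2-SVP, ωB97M-V/def2-TZVP//B3LYP-D3(BJ)/def2-SVP lowers the barrier, counted from the minimum at the reactant end of the path, by 4.4 kcal/mol, both in electronic energy in the gas phase.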